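`COC(=O)[N-:9][N+:8](C)=[CH2:3].O=C[CH:5]=[CH2:4]`

What has to be made here, and what has to give way? C3-C4 forms and N9-C5 forms; these are the two new bonds. C3-N8 drops to a single bond, and C4-C5 drops to a single bond as well. That can be read from the whole reaction, `COC(=O)[N-:9][N+:8](C)=[CH2:3].O=C[CH:5]=[CH2:4]>>COC(=O)[N:9]1[N:8](C)[CH2:3][CH2:4][C@@H:5]1C=O`.

The partners are quickly described. In `COC(=O)[N-:9][N+:8](C)=[CH2:3]` the methylene carbon C3 is doubly bonded to the positively charged N8, which carries a methyl group and is joined to the negatively charged N9; N9 in turn bears the methyl ester carbonyl. In `O=C[CH:5]=[CH2:4]` the terminal methylene C4 is doubly bonded to C5, and C5 holds the aldehyde group. Three atoms of one partner and two of the other close a ring, so the product `COC(=O)[N:9]1[N:8](C)[CH2:3][CH2:4][C@@H:5]1C=O` contains a five-membered ring in which N9 is bonded to the carbon that holds the aldehyde. The transition state studied is the endo one, with the unsaturated aldehyde s-cis.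

The drawing leaves several things open. How high is the climb? Where on the path does the top lie? Do the two new bonds close at the same pace, or does one go before the other? And how far has each come once the energy is back at the starting height?

Any answer needs conventions. For the energies, barriers are counted from the complex of the two partners; unless something else is named they are given in electronic energy, in the gas phase, at B3LYP-D3(BJ)/def2-SVP. For the bonds, by bond order is meant the Wiberg bond order in the IAO basis.

The height comes at the start of the enquiry. The path passes over a barrier of 4.8 kcal/mol in electronic energy above the complex of the two partners at B3LYP-D3(BJ)/def2-SVP in the gas phase. A sceptic asks at once what a second method makes of the same geometry, and the answer is a barrier of 9.2 kcal/mol in electronic energy above the complex of the two partners at ωB97M-V/def2-TZVP//B3LYP-D3(BJ)/def2-SVP in the gas phase.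

Where is that top? In the calculation, the transition state lies at 32% of the stretch of the path in which the bonds change.

Beyond the top, the thing to look at is the pair of distances at the two ends of the closing ring, the carbon-carbon contact and the nitrogen-carbon contact, each with its bond order. In the computed path, at 49% of the stretch of the path in which the bonds change the electronic energy at B3LYP-D3(BJ)/def2-SVP in the gas phase is 0.2 kcal/mol above the complex of the two partners, with C3-C4 at 1.81 Å (bond order 0.73), N9-C5 at 2.31 Å (0.33).

What to look at next is the end of the stretch, with the same two contacts and the energy of the ring that they close. There, at 99% of that stretch the energy is -27.3 kcal/mol, with C3-C4 at 1.55 Å (bond order 0.97), N9-C5 at 1.59 Å (0.87).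

One question is left: the sequence of the two ring-closing bonds over the whole path, as opposed to their state at single points. On that the calculation is explicit: along the path C3-C4 changes before N9-C5.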